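We put the step on the board: `c1(Cc2cc(cc(Cl)c2O)O)c(OC[CH:4]=[CH2:2])[c:9]c(oc1=O)C>>c1c(c(O)c(Cc2c(=O)oc(C)[c:9]3[C@H:4]([CH2:2])COc23)cc1O)Cl`. We begin with the neighbours of the reacting atoms. C9 is a ring carbon with an open valence; on one side stands the ring carbon that bears the methyl group, on the other the ring carbon that bears the allyl ether oxygen. The ring carbonyl and the substituted benzyl group stand on ring atoms beyond those neighbours. C4 is the inner alkene carbon, joined to the oxygen through one methylene group, and C2 is the terminal methylene carbon. As drawn, C4-C9 forms and C2-C4 drops to a single bond, and no bond breaks. In the product the open valence stands on C2, outside the new ring. In kind, the step is a closure of a five-membered ring by an aryl radical on an allyl group.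

What does the alkene look like in the reactant? For this bond the computation shows C2-C4 of length 1.32 Å in the path's first minimum. How close do C4 and C9 stand at the saddle point, and how far has C2-C4 stretched there? We write the two bonds side by side: C4-C9 at 2.35 Å in the transition structure, with a C2-C4 separation of 1.34 Å at the saddle. And once the new ring is closed? The optimised structure shows C4-C9 of length 1.52 Å at the product end of the path, with C2-C4 at 1.49 Å at the end of the path.

Now, how high is the climb, and where does the product lie? Both energies and geometries are those of a neural network potential named OrbMol v2. For the energies, the scale is gas-phase free energy (1 atm, 298 K, low modes after Grimme), from the path's first minimum. For this ring closure the calculation returns a barrier that comes to 3.3 kcal/mol. For the whole step we write down a -36.4 kcal/mol reaction energy between the two end minima. The path was followed from one initial conformer. The potential approximates ωB97M-V in def2-TZVPD.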